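Here is the step on the board: `O=[C:4]([NH2:9])[CH2:1][N:6]1C[CH2:8]1>>C([N:6]=[CH2:1])[CH3:8].O=[C:4]=[NH:9]`.

On seeing these structures, the forecaster thought of one cyclic fragmentation, with every change happening in a single concerted event. Read the left side with me and you can trace that thought. C4 is a carbonyl carbon that carries the oxygen and N9, and N9 carries H9. C4 is joined to the methylene carbon C1. C1 is joined to N6, which sits in a ring of three atoms that also holds C8 and one further carbon.

What has to change? C8-H9 forms. N9-H9 breaks, C4-C1 breaks and N6-C8 breaks. N9-C4 rises to a double bond, and C1-N6 rises to a double bond. The reacting atoms H9, N9, C4, C1, N6 and C8 form a ring of six atoms. Two molecules leave: the imine `C=NCC` and isocyanic acid `N=C=O`.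

How high should the barrier be? The forecaster reasoned that opening the three-membered ring and forming the cumulene and the imine should ease the step. It also reasoned that breaking a carbon-carbon bond and a nitrogen-hydrogen bond in one step should be costly. The hydrogen would be moving to a carbon that the forecaster judged only weakly acidic. The forecaster concluded that the opening ring should bring the barrier a bit below what that bond breaking would demand.

And the lengths? The forecaster reasoned that C4-C1 should be stretched a good deal yet remain unbroken, since the imine should already be developing. It expected N9-H9 to be stretched too, with the hydrogen roughly midway toward C8 but still closer to N9. The forecaster judged the bond changes balanced and the opening of the ring a late reward, and it concluded that the transition state should be central.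

Now to the calculation. Start with the bond between the two carbons, where the optimised structures have C4-C1 at 1.53 Å at the reactant end of the path and C4-C1 at 1.89 Å at the transition state. The forecast of 2.05 Å for C4-C1 came out 0.16 Å too long.

What about the hydrogen on N9? You find N9-H9 at 1.01 Å at the reactant end of the path and N9-H9 at 1.31 Å at the transition state. On this bond, the forecast of 1.25 Å for N9-H9 came out 0.06 Å too short, which counts as a hit.

The hydrogen's new partner comes next, with C8-H9 at 1.38 Å and C8-H9 at 1.10 Å at the product end of the path. In the three-membered ring, the calculation has N6-C8 at 1.45 Å at the reactant end of the path and N6-C8 at 2.05 Å at the transition state.

Turn now from lengths to a common measure for all the bonds. Here, bond orders are Wiberg bond orders in the IAO basis and charges are IAO charges, at B3LYP-D3(BJ)/def2-SVP. Among the bonds that break, the bond order of N9-H9 at the transition state, 0.43, is smaller than that of C4-C1, 0.50, and the bond order of N6-C8 at the transition state, 0.32, is smaller than that of C4-C1, 0.50. The two bonds headed for double bonds show N9-C4 with a bond order of 1.56 at the transition state and C1-N6 with a bond order of 1.43.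

Take the charges on the two ring atoms you have been following. At C8 you have -0.17 e on C8 at the reactant end of the path and -0.37 e on C8 at the transition state. At N6 you have -0.28 e on N6 at the reactant end of the path and -0.17 e on N6 at the transition state.

Where does each bond stand on its way? C8-H9 has made 47% of its change in bond order, and N9-H9 has made 51% of its change in bond order. Likewise, C4-C1 has made 47% of its change in bond order, and N6-C8 has made 68% of its change in bond order. The opening of the ring, which the forecaster judged a late reward, thus comes earlier than forecast. On average the four forming and breaking bonds stand at 53% of their change in bond order, with a synchronicity of 0.91 at the transition state. As for the look of the saddle point, the blind forecast that the transition state would be central holds: the saddle point is central. And along the path as a whole, along the path the bonds change in one stage.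

That leaves the energy. Barriers are counted from the minimum at the reactant end of the path; unless something else is named they are given in electronic energy, in the gas phase, at M06-2X/def2-TZVP//B3LYP-D3(BJ)/def2-SVP. For the step as a whole, the calculation reports a reaction energy in electronic energy between the minima at the two ends of the path at M06-2X/def2-TZVP//B3LYP-D3(BJ)/def2-SVP in the gas phase that comes to -2.0 kcal/mol. How high is the saddle point? The step demands an 86.6 kcal/mol barrier in electronic energy above the minimum at the reactant end of the path at M06-2X/def2-TZVP//B3LYP-D3(BJ)/def2-SVP in the gas phase. The blind forecast of 47.0 kcal/mol for the barrier in electronic energy above the minimum at the reactant end of the path at M06-2X/def2-TZVP//B3LYP-D3(BJ)/def2-SVP in the gas phase came out 39.6 kcal/mol too low.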